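`C[C:9](=[C:3]=[O:7])[C-:5]=[NH2+].[CH:6]#[CH:1]`

Student: How high is the barrier when these two molecules close to the five-membered ring, and how long are the two new bonds at the saddle point?

Let us begin where a forecaster began, with nothing but the drawn structures. The forecaster pictured the larger molecule as a dipole with two unlike ends. It reasoned that C5 would be the nucleophilic end, fed by the neighbouring nitrogen. It reasoned that C3 would be the electrophilic end. The alkyne was thought to be unpolarized, so the forecaster expected all asymmetry to come from the other molecule.

Before going on, we need names for the two molecules: partner A is `C[C:9](=[C:3]=[O:7])[C-:5]=[NH2+]`, which bears C3, C5, O7 and C9, and partner B is `[CH:6]#[CH:1]`, which bears C1 and C6. The whole step, with its labels, is `C[C:9](=[C:3]=[O:7])[C-:5]=[NH2+].[CH:6]#[CH:1]>>C[C:9]1=[C:5](N)[CH:6]=[CH:1][C:3]1=[O:7]`. Reading the drawing, C5-C6 forms and C3-C1 forms. The atoms C5, C9 and C3 span the two carbons of the alkyne, so a ring of five atoms closes. The methyl group stays on C9 and the nitrogen stays on C5.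

Now the forecaster's lengths. The forecaster reasoned that C5 should reach for C6 ahead of the other contact. It expected C3 to bond to C1 only as the electron flow completes the ring. The C5-C6 distance should therefore be clearly the shorter of the two at the saddle point, in the forecaster's view.

Next, where on the path the saddle point lies. The forecaster reasoned that two new sigma bonds are bought with one pi bond of the alkyne, and that a high-energy starting molecule is consumed. It expected a strongly exothermic step for that reason. The saddle point should then come early, with both new bonds still long.

Finally the height. The forecaster thought that dipoles of this sort would add to alkynes without much of a climb. It reasoned that the unactivated alkyne should push the barrier up somewhat, while the reactive dipole should keep it low.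

Now to what the calculation gives, geometry to begin with. At the saddle point it finds lengths of 2.58 Å for C5-C6 and 2.46 Å for C3-C1 at the transition state. Set side by side, C3-C1 at the transition state, 2.46 Å, is shorter than C5-C6, 2.58 Å. The forecaster's guess that C5-C6 would be the shorter of the two did not hold. For comparison, the finished ring has C5-C6 at 1.50 Å at the product end of the path and C3-C1 at 1.53 Å.

How much bonding is there at those distances? A word on the measure: the bond orders are of Wiberg's kind, in the IAO basis and the charges are IAO charges, at B3LYP-D3(BJ)/def2-SVP. By that measure, the bond order of C5-C6 at the transition state, 0.14, and that of C3-C1, 0.14, are about the same. In terms of progress, on average the two forming bonds stand at 13% of their change in bond order at the transition state. As for the shape of the path, the path has a single stage.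

You also asked about the height, and for that a convention is needed: barriers are counted from the separated molecules; unless something else is named they are given in electronic energy, in the gas phase, at ωB97M-V/def2-TZVP//B3LYP-D3(BJ)/def2-SVP. The calculation gives an 11.6 kcal/mol barrier in electronic energy above the separated molecules at ωB97M-V/def2-TZVP//B3LYP-D3(BJ)/def2-SVP in the gas phase.

Now the verdicts, one at a time. On the height: the blind forecast of 12.0 kcal/mol for the barrier in electronic energy above the separated molecules at ωB97M-V/def2-TZVP//B3LYP-D3(BJ)/def2-SVP in the gas phase came out 0.4 kcal/mol too high, which counts as a hit. On the position along the path: the blind forecast that the transition state would be early holds: this is an early transition state. On the bond at the nitrogen-bearing carbon: the blind forecast of 2.20 Å for C5-C6 at the transition state came out 0.38 Å too short. On the bond at the carbonyl carbon: the forecast of 2.60 Å for C3-C1 came out 0.14 Å too long, which counts as a hit.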